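Start with what you can read off the drawing. In `C[C:4](=[O:9])[C:2](c1cccnc1)=[C:5]=[O:6]`, C4 carries a methyl group and the carbonyl oxygen O9. Its neighbour C2 carries a pyridyl group and is doubly bonded to the ketene carbon C5, which in turn carries O6. In the partner, `C[C:7]#[CH:8]`, the alkyne carbon C7 carries a methyl group and C8 carries a hydrogen. Here is the whole step as drawn: `C[C:4](=[O:9])[C:2](c1cccnc1)=[C:5]=[O:6].C[C:7]#[CH:8]>>C[c:4]1[o:9][cH:8][c:7](C)[c:5](=[O:6])[c:2]1-c1cccnc1`. As drawn, from left to right, this step is a [4+2] cycloaddition of an alpha-oxoketene with an alkyne to a 4H-pyran-4-one. Two bonds form, O9-C8 and C5-C7.

What would you expect from these structures alone? The forecaster reasoned that C5 should be strongly electrophilic as the central ketene carbon. It reasoned that C7 should be the more electron-rich alkyne end because it carries the methyl group, a premise that is probably mistaken, since a methyl group tends to make the far carbon, here C8, the more electron-rich end. On that premise, it expected bond formation at C7 to leave positive character at C8 for O9 to capture. The forecaster expected C5-C7 to lead clearly and O9-C8 to tighten only afterward. It judged the alkyne a poor partner that should push the barrier up. It reasoned that the strong energy release of forming the ring should keep that barrier from being extreme. The forecaster judged that the transition state should be central, with one bond partly formed and the other still long. The forecaster pictured a path in two stages through one transition state, with a plateau between the building of C5-C7 and the closure of O9-C8.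

Now walk along the path with me. The level is B3LYP-D3(BJ)/def2-SVP in the gas phase and the energies are given in electronic energy, unless something else is named; a barrier is counted from the complex of the two partners. Charges are IAO charges and bond orders are Wiberg bond orders in the IAO basis. The atoms to watch are O9, C8, C5 and C7: at 1% of the stretch of the path in which the bonds change the electronic energy at B3LYP-D3(BJ)/def2-SVP in the gas phase is 14.3 kcal/mol above the complex of the two partners, with O9-C8 at 2.44 Å (bond order 0.04), C5-C7 at 2.52 Å (0.07).

Where does the transition state lie? The transition state comes at 34% of the stretch of the path in which the bonds change. The blind forecast that the transition state would be central does not hold: the two forming bonds have made 25% of their change in bond order at the transition state, on average: by that measure (under 40% early, over 60% late) it is early; where it lies on the way, in per cent of the stretch, is another measure.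

Do the two forming bonds change together or one after the other? The blind forecast that C5-C7 would change before O9-C8 along the path has the numbers leaning in its favour: they put C5-C7 ahead in bond order, though not by enough on every measure for a firm call.

How high is the pass? The calculation offers a barrier in electronic energy above the complex of the two partners at ωB97M-V/def2-TZVP//B3LYP-D3(BJ)/def2-SVP in the gas phase that comes to 28.9 kcal/mol, and a barrier in electronic energy above the complex of the two partners at B3LYP-D3(BJ)/def2-SVP in the gas phase that comes to 22.7 kcal/mol. The blind forecast of 27.0 kcal/mol for the barrier in electronic energy above the complex of the two partners at B3LYP-D3(BJ)/def2-SVP in the gas phase was 4.3 kcal/mol too high.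

As for the shape of the path, the blind forecast that the path would run in two stages does not hold: the path has a single stage.

Now return to O9-C8 and C5-C7: at 76% of the stretch of the path in which the bonds change the electronic energy at B3LYP-D3(BJ)/def2-SVP in the gas phase is 10.3 kcal/mol below the complex of the two partners, with O9-C8 at 1.74 Å (bond order 0.80), C5-C7 at 1.58 Å (0.91). At 76% of that stretch the path is not yet at its end: the energy there lies 50.1 kcal/mol above the minimum at the product end of the path. The whole step comes with a reaction energy of -60.4 kcal/mol in electronic energy between the minima at the two ends of the path at B3LYP-D3(BJ)/def2-SVP in the gas phase.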